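How much does the barrier for this ring throwing out carbon monoxide depend on the level of theory I choose?

Let us begin with the drawing, `C[N:9]1[C:3](=[O:5])[C:8](=O)[CH:1]=[C:7]1C(F)(F)F`. The ring has five atoms: N9, C3, C8, C1 and C7. N9 carries a methyl group and sits between C3 and C7. C3 and C8 are neighbouring carbonyl carbons, with O5 on C3. C1 carries a hydrogen and is joined by a double bond to C7, and C7 bears the trifluoromethyl group. On the other side of the arrow stand `C/[N:9]=[C:7](/[CH:1]=[C:8]=O)C(F)(F)F` and `[C-:3]#[O+:5]`. Reading across, N9-C3 and C3-C8 break. These two bonds are the ones that hold C3 in the ring, so C3 leaves with O5 as carbon monoxide. What remains is an open chain. In it, N9-C7 rises to a double bond, C8-C1 rises to a double bond, and C1-C7 drops to a single bond, while in the carbon monoxide C3-O5 rises to a triple bond. The methyl group stays on N9 and the trifluoromethyl group stays on C7.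

The saddle point of this step and the minima on both sides were optimised at B3LYP-D3(BJ)/def2-SVP in the gas phase. Each other level in your question is a single point on those same geometries. So there are three things to ask. What does going to each other level do to the barrier? How high is the barrier at each level? And what is the energy of the whole step at each level? Energies are given in electronic energy at B3LYP-D3(BJ)/def2-SVP in the gas phase, unless something else is named, and a barrier is counted from the reactant at its lowest located minimum.

Take the changes of level one at a time, beginning with the two levels that differ from the geometry's own level in basis set alone. In electronic energy in the gas phase, the change from B3LYP-D3(BJ)/def2-SVP to B3LYP-D3(BJ)/6-31G(d)//B3LYP-D3(BJ)/def2-SVP lowers the barrier, counted from the reactant at its lowest located minimum, by 1.9 kcal/mol. For the second of this pair, in electronic energy in the gas phase, the change from B3LYP-D3(BJ)/def2-SVP to B3LYP-D3(BJ)/def2-TZVP//B3LYP-D3(BJ)/def2-SVP lowers the barrier, counted from the reactant at its lowest located minimum, by 4.6 kcal/mol. Now come the two levels whose names carry a different functional. In electronic energy in the gas phase, the change from B3LYP-D3(BJ)/def2-SVP to ωB97M-V/def2-TZVP//B3LYP-D3(BJ)/def2-SVP moves the barrier, counted from the reactant at its lowest located minimum, by 0.9 kcal/mol, which counts as about the same. For the remaining one, in electronic energy in the gas phase, the change from B3LYP-D3(BJ)/def2-SVP to ωB97X-D/def2-TZVP//B3LYP-D3(BJ)/def2-SVP raises the barrier, counted from the reactant at its lowest located minimum, by 2.0 kcal/mol.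

With those changes in hand, what are the barriers themselves? With the saddle point and the minima on both sides kept as optimised at B3LYP-D3(BJ)/def2-SVP, the barrier in electronic energy above the reactant at its lowest located minimum in the gas phase comes to 43.2 kcal/mol at B3LYP-D3(BJ)/def2-SVP, 41.3 kcal/mol at B3LYP-D3(BJ)/6-31G(d), 38.6 kcal/mol at B3LYP-D3(BJ)/def2-TZVP, 42.3 kcal/mol at ωB97M-V/def2-TZVP and 45.2 kcal/mol at ωB97X-D/def2-TZVP.

The same levels can also be put to the two ends of the step, the ring on one side and the open chain with carbon monoxide on the other. Here the step comes with a reaction energy of 38.6 kcal/mol in electronic energy between the separate, relaxed molecules of the two sides at B3LYP-D3(BJ)/def2-SVP in the gas phase. Next stands a reaction energy of 36.8 kcal/mol in electronic energy between the separate, relaxed molecules of the two sides at B3LYP-D3(BJ)/6-31G(d)//B3LYP-D3(BJ)/def2-SVP in the gas phase. Then comes a reaction energy of 29.6 kcal/mol in electronic energy between the separate, relaxed molecules of the two sides at B3LYP-D3(BJ)/def2-TZVP//B3LYP-D3(BJ)/def2-SVP in the gas phase. After it stands a reaction energy of 28.5 kcal/mol in electronic energy between the separate, relaxed molecules of the two sides at ωB97M-V/def2-TZVP//B3LYP-D3(BJ)/def2-SVP in the gas phase. The remaining entry is a reaction energy of 32.0 kcal/mol in electronic energy between the separate, relaxed molecules of the two sides at ωB97X-D/def2-TZVP//B3LYP-D3(BJ)/def2-SVP in the gas phase.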